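How does the loss of carbon monoxide from these rings differ between the trimethylsilyl member and the isopropoxy member, and what changes along with the barrier?

Let us start with those two members, as drawn. The trimethylsilyl member reacts as `C[Si](C)(C)[C:9]1=[C:8](C(F)(F)F)[N:3](C)[C:1](=[O:7])[C:5]1=O>>C[Si](C)(C)[C:9](=[C:5]=O)/[C:8](C(F)(F)F)=[N:3]/C.[C-:1]#[O+:7]`, and the isopropoxy member reacts as `CC(C)O[C:9]1=[C:8](C(F)(F)F)[N:3](C)[C:1](=[O:7])[C:5]1=O>>CC(C)O[C:9](/[C:8](C(F)(F)F)=[N:3]/C)=[C:5]=O.[C-:1]#[O+:7]`. Read either one slowly and you will find the same skeleton in both. Each reactant is a five-membered ring of one nitrogen and four carbons. Walk round it: N3 is bonded to C1, C1 to C5, C5 to C9, C9 to C8, and C8 to N3. C1 carries O7 as a carbonyl oxygen, and C5 carries a carbonyl oxygen of its own. C8 bears a trifluoromethyl group, and N3 bears a methyl group.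

Now, what has to happen to reach the right-hand side? Two bonds break, N3-C1 and C1-C5. C1 leaves the ring with O7, and C1-O7 becomes the triple bond of carbon monoxide. No bond forms between atoms that were apart; the remaining atoms open out into a chain. Three further changes can be read off that chain. N3-C8 rises to a double bond. C5-C9 rises to a double bond. C9-C8 drops to a single bond. C5 keeps its oxygen, which gives a chain with two adjacent double bonds at that end.

The other three members have the same ring and the same changes: `COC(=O)C[C:9]1=[C:8](C(F)(F)F)[N:3](C)[C:1](=[O:7])[C:5]1=O`, `C[N:3]1[C:1](=[O:7])[C:5](=O)[C:9](Oc2ccccc2)=[C:8]1C(F)(F)F` and `CC(=O)N(C)[C:9]1=[C:8](C(F)(F)F)[N:3](C)[C:1](=[O:7])[C:5]1=O`. Only the group on C9 varies. That position is bonded directly to C5 and C8, both atoms whose bonds change, and it lies two bonds from C1 and two bonds from N3. We can sort the five by the atom that joins the group to C9. In the trimethylsilyl member that atom is silicon. In the (methoxycarbonyl)methyl member it is a carbon, a methylene joined to an ester group. In the acetyl(methyl)amino member it is a nitrogen that also bears a methyl group and an acetyl group. In the phenoxy and isopropoxy members it is an oxygen, so those two form one group as drawn.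

So there are several open questions. How high is the barrier for each member? How far have the bonds come at the transition state, and how evenly? How is charge placed there? And how do the reaction energies run?

Before any energy comes in, one convention: energies are given in electronic energy at ωB97M-V/def2-TZVP//B3LYP-D3(BJ)/def2-SVP in the gas phase, unless something else is named, and a barrier is counted from the reactant at its lowest located minimum. Now the climb out of the reactant for all five. In rising order of the barrier in electronic energy above the reactant at its lowest located minimum at ωB97M-V/def2-TZVP//B3LYP-D3(BJ)/def2-SVP in the gas phase: the trimethylsilyl member, 43.9 kcal/mol; the acetyl(methyl)amino member, 47.1 kcal/mol, and the phenoxy member, 47.4 kcal/mol, about the same; the (methoxycarbonyl)methyl member, 48.7 kcal/mol; the isopropoxy member, 50.1 kcal/mol. Across the members, the calculation finds a range of 6.2 kcal/mol between the lowest and the highest value of the barrier in electronic energy above the reactant at its lowest located minimum at ωB97M-V/def2-TZVP//B3LYP-D3(BJ)/def2-SVP in the gas phase in the series.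

Next we look at the transition state itself, and here one more convention is needed: the charges are IAO charges and the bond orders are of Wiberg's kind, in the IAO basis, at B3LYP-D3(BJ)/def2-SVP. Where on the way from ring to chain does the saddle point stand? The transition state is late in all five members. How far have N3-C1 and C1-C5 come? For the two members we began with, on average the two breaking bonds stand at 69% of their change in bond order at the transition state of the trimethylsilyl member, and on average the two breaking bonds stand at 79% of their change in bond order at the transition state of the isopropoxy member. Then the remaining three: on average the two breaking bonds stand at 76% of their change in bond order at the transition state of the (methoxycarbonyl)methyl member; on average the two breaking bonds stand at 78% of their change in bond order at the transition state of the phenoxy member; and on average the two breaking bonds stand at 76% of their change in bond order at the transition state of the acetyl(methyl)amino member.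

How evenly do the bond changes run? The optimised structures give a synchronicity of 1.00 at the transition state of the (methoxycarbonyl)methyl member, a synchronicity of 0.98 at the transition state of the phenoxy member and a synchronicity of 0.96 at the transition state of the acetyl(methyl)amino member. Next to these stand a synchronicity of 0.98 at the transition state of the trimethylsilyl member and a synchronicity of 0.98 at the transition state of the isopropoxy member.

What about charge? Take N3 and C1 in the two members we drew, the two atoms of the bond that opens the ring. The computed structure of the one holds a charge of -0.21 e on N3 at the transition state of the trimethylsilyl member and a charge of 0.19 e on C1. The other holds a charge of -0.23 e on N3 at the transition state of the isopropoxy member and a charge of 0.18 e on C1. And what of C5, the atom that gives up C1 and keeps its oxygen, right beside the group that varies? In rising order of the charge on C5 at the transition state: the isopropoxy member, 0.41 e, and the acetyl(methyl)amino member, 0.43 e, and the phenoxy member, 0.43 e, and the trimethylsilyl member, 0.43 e, about the same; the (methoxycarbonyl)methyl member, 0.46 e.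

Now the reaction energies. Every member ends as two separate molecules, the open chain and carbon monoxide. In rising order of the reaction energy in electronic energy between the separate, relaxed molecules of the two sides at ωB97M-V/def2-TZVP//B3LYP-D3(BJ)/def2-SVP in the gas phase: the trimethylsilyl member, 21.5 kcal/mol; the acetyl(methyl)amino member, 30.1 kcal/mol, and the (methoxycarbonyl)methyl member, 30.5 kcal/mol, about the same; the phenoxy member, 34.3 kcal/mol; the isopropoxy member, 35.4 kcal/mol. Does the reaction energy go along with the barrier here?

Among the five members, in seven of the eight pairs that differ in both, the lower barrier in electronic energy above the reactant at its lowest located minimum at ωB97M-V/def2-TZVP//B3LYP-D3(BJ)/def2-SVP in the gas phase goes with the lower reaction energy between the separate, relaxed molecules of the two sides, in the other one with the higher; in one further pair the barrier differs though the reaction energy does not.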